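What can be trusted before any calculation? Only the drawing, so start there. `C[c:3]1o[c:8](C)[cH:5][cH:4]1` is a five-membered ring: the ring oxygen sits between C3 and C8, each of these two carbons carries a methyl group, and C4 and C5 each carry one hydrogen. The partner is `COC(=O)C[CH:7]=[O:1]`. Its C7 is an aldehyde carbon, doubly bonded to O1, and it carries one hydrogen and a methylene group that leads on to a methyl ester group. The atom on C7 that faces the ring is therefore a saturated carbon.

What has to change? The reaction as drawn fixes that: `C[c:3]1o[c:8](C)[cH:5][cH:4]1.COC(=O)C[CH:7]=[O:1]>>COC(=O)C[C@@H:7]1[C@@:3]2(C)O[C@:8](C)([CH:5]=[CH:4]2)[O:1]1`. C3-C7 forms and C8-O1 forms. C7-O1 drops to a single bond, C3-C4 drops to a single bond, C5-C8 drops to a single bond, and C4-C5 rises to a double bond. In the product the old ring oxygen bridges C3 and C8, the new pair C7 and O1 bridges the same two carbons, and C4 and C5 form the third bridge.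

Where, then, is the fork? The bonds are the same on both paths, and the paths go by name alone: endo and exo. At the transition state of each, the reacting atoms form a ring of six atoms. The endo path ends in `COC(=O)C[C@H]1O[C@@]2(C)C=C[C@]1(C)O2` and the exo path in `COC(=O)C[C@H]1O[C@]2(C)C=C[C@@]1(C)O2`, two drawings that differ only in their stereo marks. The drawing alone gives no barrier, and all that can be tested at this stage is a forecast made from the structures.

The forecaster reasoned that a saturated chain on C7 could give the ring no stabilizing orbital overlap. The forecaster pictured the endo chain near C4 and C5 and near the methyl on C3. It thought the exo chain would have more room beside the oxygen bridge. The forecaster thought that both transition states would be less rigid than in a classic carbon case, and that this would limit the gap. The forecaster expected that the exo path would have the lower barrier.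

Energies are given in electronic energy at ωB97M-V/def2-TZVP//B3LYP-D3(BJ)/def2-SVP in the gas phase and a barrier is counted from the separated molecules, unless something else is named. On the order of the two barriers, the blind forecast that the exo path would have the lower barrier does not hold: the barrier in electronic energy above the separated molecules at ωB97M-V/def2-TZVP//B3LYP-D3(BJ)/def2-SVP in the gas phase on the endo path, 17.9 kcal/mol, is lower than that on the exo path, 21.3 kcal/mol. As for the size of the gap, the blind forecast of 1.3 kcal/mol for the gap by which the exo path would lie below the other, both barriers taken in electronic energy above the separated molecules at ωB97M-V/def2-TZVP//B3LYP-D3(BJ)/def2-SVP in the gas phase, came out 4.7 kcal/mol too large.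

The gap itself still needs stating plainly, apart from any forecast. The barrier in electronic energy above the separated molecules at ωB97M-V/def2-TZVP//B3LYP-D3(BJ)/def2-SVP in the gas phase of the exo path lies 3.4 kcal/mol above that of the endo path. The endo path is favoured over the exo path, of the paths computed.

That answers the question of height and leaves open what differs at the two saddle points. Any talk of how far a bond has come needs a scale, and here it is: the charges are IAO charges and the bond orders are of Wiberg's kind, in the IAO basis, at B3LYP-D3(BJ)/def2-SVP. Do the saddle points stand at different places along their paths? The transition state is central in both paths. How do the two new bonds, C3-C7 and C8-O1, compare on each path? At the endo transition state, C3-C7 is further along than C8-O1, and at the exo transition state, C3-C7 is further along than C8-O1. Can a contrast between the paths be found in bond progress or in the charges on the reacting atoms? The two paths are about the same in the mean share of their change in bond order that the two forming bonds have made, the charge on C3, the charge on C8, the charge on C7, the charge on O1 and the synchronicity, all at the transition state.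

One place remains to inspect: the far end of each path. How do the two products stand against the separated molecules? The reaction energy in electronic energy between the separate, relaxed molecules of the two sides at ωB97M-V/def2-TZVP//B3LYP-D3(BJ)/def2-SVP in the gas phase on the endo path, -3.5 kcal/mol, and that on the exo path, -4.3 kcal/mol, are about the same.

A sceptic asks one more thing of any pair of barriers: how far do they hang on the method used for the energy? The barrier in electronic energy above the separated molecules at B3LYP-D3(BJ)/def2-SVP in the gas phase on the endo path, 16.2 kcal/mol, is lower than that on the exo path, 20.3 kcal/mol.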